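`[H]/N=[C:1](\C)[NH:4][CH:2](C)[NH2:9]`

Student: In this fragmentation, what actually happens to the bonds on the way from the aminal to the two products, and how high is the hill?

Tutor: Look at the ring in which everything happens. The reacting atoms C1, N4, C2 and N9 form a ring of four atoms at the transition state. In the reactant, `[H]/N=[C:1](\C)[NH:4][CH:2](C)[NH2:9]`, three sides of that ring are already bonds: C1 is joined to N4, N4 to C2, and C2 to N9. The fourth side, between N9 and C1, is open. The amino nitrogen N9 sits on C2, and the amidine carbon C1 carries a methyl group and an imine nitrogen that stays where it is throughout.

Now compare with the products, `[H]/[N:4]=[CH:2]\C` and `[H]/N=[C:1](\C)[NH2:9]`. N9 ends up on C1, so C1-N9 forms. The old link C1-N4 breaks, and N9-C2 breaks as well. What remains between the two departing atoms, C2-N4, rises to a double bond. In effect the amidine carbon exchanges one nitrogen for another, and the atoms left over become an imine.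

That leaves things the drawing cannot tell us. Where on the path does the transition state lie? Does the new bond to N9 appear while N9 still holds on to C2, or does N9 let go of C2 as it arrives? And how high is the barrier?

Two conventions are needed for the walk along the path. For the bonds, by bond order is meant the Wiberg bond order in the IAO basis. For the energies, unless something else is named, an energy here is an electronic energy at B3LYP-D3(BJ)/def2-SVP in the gas phase, and a barrier is counted from the minimum at the reactant end of the path.

Start in the middle of the path and look at all three sides of the ring at once, asking how strongly N9 is held by each of its two carbon neighbours. In the calculation, 50% into the stretch of the path in which the bonds change, the electronic energy at B3LYP-D3(BJ)/def2-SVP in the gas phase stands at 64.3 kcal/mol above the minimum at the reactant end of the path; C1-N9 is 1.56 Å long (bond order 0.80), C1-N4 is 1.88 Å long (0.49), N9-C2 is 1.57 Å long (0.81).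

Where is the top? The calculation answers that the transition state lies at 52% of the stretch of the path in which the bonds change.

Next, move on toward the products and watch the two bonds that have to go, and the length of the new one. Here, 76% into the stretch of the path in which the bonds change, the electronic energy at B3LYP-D3(BJ)/def2-SVP in the gas phase stands at 50.8 kcal/mol above the minimum at the reactant end of the path; C1-N9 is 1.46 Å long (bond order 0.96), C1-N4 is 2.25 Å long (0.10), N9-C2 is 1.94 Å long (0.28).

Your question about N9 and its two carbons has a direct answer in the computed sequence: along the path C1-N9 changes before N9-C2.

Last comes the height of the hill. The path itself has a barrier in electronic energy above the minimum at the reactant end of the path at B3LYP-D3(BJ)/def2-SVP in the gas phase that comes to 64.4 kcal/mol. Single-point energies on the same geometries yield a barrier in electronic energy above the minimum at the reactant end of the path at ωB97M-V/def2-TZVP//B3LYP-D3(BJ)/def2-SVP in the gas phase that comes to 63.4 kcal/mol.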